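`C[Si](C)(C)[C:3]1=[N:5][C@H:2](C)[CH2:8]1>>C[Si](C)(C)[C:3](=[CH2:8])/[N:5]=[CH:2]\C`

`C[C@@H:2]1[CH2:8][C:3](c2c(F)c(F)c(F)c(F)c2F)=[N:5]1>>C/[CH:2]=[N:5]\[C:3](c1c(F)c(F)c(F)c(F)c1F)=[CH2:8]`

As drawn, from left to right, either reaction is a four-electron ring opening of a 1-azetine.

The trimethylsilyl member and the pentafluorophenyl member differ at one position, the group on C3. In the trimethylsilyl member, that group is bonded to C3 through a silicon atom that also carries three methyl groups. In the pentafluorophenyl member, it is bonded to C3 through one carbon of a benzene ring whose five other ring carbons each carry a fluorine atom. The rest of the drawing is common to both. Each reactant is a four-membered ring of C3, N5, C2 and C8, with a double bond between C3 and N5. C2 bears a methyl group and a hydrogen, and C8 is a methylene carbon. C8-C2 breaks, and this opens the ring. As drawn, C8-C3 rises to a double bond, N5-C2 rises to a double bond, and C3-N5 drops to a single bond. The varied group stands on C3, an atom that keeps its bonds to C8 and N5 while the double bond moves from one to the other. C3 is also the direct neighbour of C8, one end of the bond that breaks. C2, a stereocentre in the reactant, is an imine carbon in the product. Each product is an open chain running C8, C3, N5, C2, with the varied group still on C3 and the methyl group still on C2.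

All barriers here are electronic energies from one level, B3LYP-D3(BJ)/def2-SVP; one set of geometries, from the gas phase, serves both media; a gap is called only where it is larger than 1.0 kcal/mol; the two barriers have one kind of zero: the reactant at its lowest located minimum.

In the gas phase, the trimethylsilyl member has a barrier of 37.3 kcal/mol and the pentafluorophenyl member one of 38.8 kcal/mol; the gap is 1.5 kcal/mol, and the lower barrier is the trimethylsilyl member's.

In a conductor-like polarizable continuum model of toluene one finds a barrier of 37.6 kcal/mol for the trimethylsilyl member and of 38.9 kcal/mol for the pentafluorophenyl member: the two lie 1.3 kcal/mol apart, and the trimethylsilyl member has the lower barrier.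

The trimethylsilyl member's barrier moves by +0.3 kcal/mol from the gas phase to the conductor-like model of toluene, the pentafluorophenyl member's by +0.1 kcal/mol: the gap (the pentafluorophenyl member's barrier less the trimethylsilyl member's) goes from +1.5 kcal/mol to +1.3 kcal/mol and so moves by 0.2 kcal/mol.

Across 399 counted pairs of 336 reactions in this class, the sizes of the moves have these medians: 0.2 kcal/mol for a barrier, 0.2 kcal/mol for a gap; for eight of ten gaps the move is 0.5 kcal/mol or less; the order that is called in the gas phase, in 266 pairs, stands in the conductor-like model of toluene in 256, is turned round in none and is too close to call in 10; this pair is one of those counted.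

Where a further pair of the class comes in, carry the gap over from the gas phase to the conductor-like model of toluene unchanged and allow 0.5 kcal/mol, which covers eight cases of ten; the barriers themselves move no further in this class: 0.2 kcal/mol in the median against 0.2 kcal/mol; the 0.5 kcal/mol comes from the spread of the gaps' moves and holds nothing of the error of the continuum model.

The gap of this pair moves by 0.2 kcal/mol, which lies within the 0.5 kcal/mol of eight in ten; and the order stands: the lower barrier is the trimethylsilyl member's in the gas phase and in the conductor-like model of toluene.

How often such an estimate holds was counted on some computed cases of the class; for further cases it may hold less often.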